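Bonds to make and break in `Clc1cccc([S@@:2]([CH2:6][CH:3]=[CH2:8])=[O:4])c1>>Clc1cccc([S:2][O:4][CH2:8][CH:3]=[CH2:6])c1`: the new one is C8-O4, the one lost is C6-S2.

The step drawn here, read from left to right, is a [2,3]-sigmatropic rearrangement of an allylic sulfoxide or selenoxide (the Mislow-Evans type).

The reactant is an aryl allyl sulfoxide. S2 carries three groups as drawn: O4 by a double bond, the allyl chain through its methylene end C6, and a benzene ring. That ring has a chlorine meta to the sulfur; the chlorine and the ring carbons stand outside the labelled atoms, and every bond of the ring stays as drawn. S2 is drawn with a defined configuration, so the reactant is a single enantiomer of a chiral sulfoxide. The allyl chain runs C6, C3, C8: C6 is a methylene bonded to S2, C3 is a methine, and C8 is the terminal methylene, joined to C3 by the double bond. O4 is bonded to S2 alone, and C8 carries only hydrogens and C3.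

Three further bonds change order as drawn. C3-C6 rises to a double bond. C8-C3 drops to a single bond. S2-O4 drops to a single bond. At the saddle point the reacting atoms form a ring of five atoms: S2, O4, C8, C3 and C6.

The product carries no stereo mark at S2. It is a sulfenate ester: S2 now bears just the aryl group and O4, O4 bridges S2 and C8, and the new double bond C3-C6 ends in a terminal methylene at C6.

On geometries from B3LYP-D3(BJ)/def2-SVP throughout: electronic energies in the gas phase, with barriers from the reactant at its lowest located minimum.

From B3LYP-D3(BJ)/def2-SVP to B3LYP-D3(BJ)/def2-TZVP this step's barrier goes from 11.4 kcal/mol to 17.3 kcal/mol: by +5.9 kcal/mol.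

The 63 steps of its class computed alike show +5.6 kcal/mol in the median for that change, eight of ten between +2.4 kcal/mol and +6.9 kcal/mol: this step lies inside that span.

What to allow for on a next step of this class computed alike: 3.2 kcal/mol around the barrier at B3LYP-D3(BJ)/def2-SVP with the class's median added, as in eight of ten or more of these steps.

For this step the sum is 17.0 kcal/mol and the barrier at B3LYP-D3(BJ)/def2-TZVP 17.3 kcal/mol: 0.3 kcal/mol apart, within the allowance; without the median added the miss is 5.9 kcal/mol; this step is itself among the 63 steps counted.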